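What does the drawing commit anyone to? Here it is: `FC(F)(F)C(F)(F)[CH:1]=[CH2:6].N#Cc1cccc([C:10](=[O:8])[O:7][OH:2])c1>>FC(F)(F)C(F)(F)[C@H:1]1[CH2:6][O:2]1.N#Cc1cccc([C:10]([OH:8])=[O:7])c1`. C1 carries a fluorinated chain of two carbons, and C6 is a methylene end of the double bond to C1. O2 is the outer oxygen of the peroxy group: it holds H2 and is joined to O7, which sits on the carbonyl carbon C10 along with O8. C10 stands on a ring that also bears a cyano group. Which bonds must change? C6-O2, C1-O2 and H2-O8 form, while O2-H2 and O2-O7 break.

As drawn, from left to right, this step is an epoxidation of an alkene by a peracid (the Prilezhaev reaction).

The forecaster reasoned that the chain on C1 would drain the double bond and make the alkene a poor nucleophile. The cyano group should make the peracid more electrophilic and lower the barrier somewhat. The forecaster concluded that the chain would outweigh the cyano group; it expected the barrier to stay raised on balance. The forecaster judged that the electron-poor alkene should shift the transition state toward product; it judged the transition state central with the proton still in transit. The forecaster expected C1-O2 to lag next to the chain on C1; it expected O2-O7 to break ahead of C1-O2. The forecaster reasoned that the proton transfer would finish past the transition state with no intermediate; it concluded that the path would run in one stage.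

Now for the calculation, and none of that is taken on trust. The setting, unless another is named: electronic energy, B3LYP-D3(BJ)/def2-SVP, the gas phase, with a barrier measured from the complex of the two partners. Here, by bond order is meant the Wiberg bond order in the IAO basis, by charge the IAO charge.

Where do C6-O2 and O2-O7 stand on the way up? Once 25% of the stretch of the path in which the bonds change lies behind, the electronic energy at B3LYP-D3(BJ)/def2-SVP in the gas phase has come to 19.6 kcal/mol above the complex of the two partners; C6-O2 measures 2.24 Å (bond order 0.15), C1-O2 measures 2.19 Å (0.15), H2-O8 measures 1.60 Å (0.15), O2-H2 measures 1.01 Å (0.71), O2-O7 measures 1.64 Å (0.77).

Where does the transition state lie? The transition state comes at 47% of the stretch of the path in which the bonds change.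

What does passage over it cost? The calculation gives a barrier that comes to 33.3 kcal/mol in electronic energy above the complex of the two partners at ωB97M-V/def2-TZVP//B3LYP-D3(BJ)/def2-SVP in the gas phase. Beside it stands a barrier that comes to 24.3 kcal/mol in electronic energy above the complex of the two partners at B3LYP-D3(BJ)/def2-SVP in the gas phase. The blind forecast of 20.0 kcal/mol for the barrier in electronic energy above the complex of the two partners at B3LYP-D3(BJ)/def2-SVP in the gas phase proved 4.3 kcal/mol too low.

As for the place of the transition state by bond order, the blind forecast that the transition state would be central does not hold: the several forming and breaking bonds have made 32% of their change in bond order at the transition state, on average: by that measure (under 40% early, over 60% late) it is early; where it lies on the way, in per cent of the stretch, is another measure.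

Do the two bonds to O2 from the alkene carbons keep pace? Along the path C6-O2 and C1-O2 change together.

And does the proton part from O2 in company with its arrival on O8? Along the path H2-O8 and O2-H2 change together.

Does the proton wait for O2-O7? Along the path O2-H2 lags behind O2-O7.

In the matter of sequence, the blind forecast that O2-O7 would change before C1-O2 along the path has the numbers leaning for it: the bond orders put O2-O7 ahead, though not by enough on every measure for a firm call.

Regarding the shape of the path, the forecast that the path would run in one stage holds: the path runs in one stage.

What do O2-O7, O2-H2 and H2-O8 look like just past the saddle? Once 51% of the stretch of the path in which the bonds change lies behind, the electronic energy at B3LYP-D3(BJ)/def2-SVP in the gas phase has come to 24.0 kcal/mol above the complex of the two partners; C6-O2 measures 1.99 Å (bond order 0.41), C1-O2 measures 1.95 Å (0.40), H2-O8 measures 1.50 Å (0.22), O2-H2 measures 1.05 Å (0.64), O2-O7 measures 1.89 Å (0.45).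

The path goes on beyond the point at 51% of that stretch: the energy there is still 73.8 kcal/mol above the minimum at the product end of the path. The step carries a reaction energy of -49.8 kcal/mol in electronic energy between the minima at the two ends of the path at B3LYP-D3(BJ)/def2-SVP in the gas phase.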